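`C#[C:7][C:1](=O)[N:8](C)[C:9](=O)O`

Bonds to make and break, by label: C9-C7, C1-C7 and N8-C9, in `C#[C:7][C:1](=O)[N:8](C)[C:9](=O)O>>C[N:8]=[C:1]=O.C#[C:7][C:9](=O)O`. A class here gathers steps in which the same bonds change; in this step a carbon-carbon bond forms, a carbon-carbon bond breaks, a carbon-nitrogen bond breaks and a carbon-nitrogen single bond becomes a double bond; its fellow members are steps that start from one molecule, from two public data sets, recomputed here. For the class it counts which bonds change and which of them share an atom, nothing else in the molecule; no member has more than 10 non-hydrogen atoms. The reactant is a single open-chain molecule built round N8, which carries three carbons: a methyl group, the carbonyl carbon C1 and the carboxyl carbon C9. C1 bears its carbonyl oxygen and, through C7, the ethynyl group; C7 is the inner alkyne carbon, triple-bonded to a terminal carbon with its hydrogen. C9 bears a carbonyl oxygen and a hydroxyl group. C7 and C9 are drawn three bonds apart, joined through C1 and N8. In the step the ethynyl group changes carbon: C1-C7 breaks and C9-C7 forms; N8-C9 breaks as well, and N8-C1 rises to a double bond. At the saddle point the reacting atoms C1, C7, C9 and N8 form a ring of four atoms. Two molecules come out. One is methyl isocyanate, where C1 now bears just N8 and its oxygen, each by a double bond, and N8 bears just C1 and the methyl group. The other is propynoic acid, where C9 now bears the ethynyl group in place of nitrogen. Barriers from the minimum at the reactant end of the path, in electronic energy, in the gas phase, on geometries optimised at B3LYP-D3(BJ)/def2-SVP. Between M06-2X/def2-TZVP and ωB97M-V/def2-TZVP this step's barrier moves by -1.0 kcal/mol: from 75.7 kcal/mol to 74.7 kcal/mol. Among the 162 steps of its class computed alike the median move is -0.3 kcal/mol; between -1.4 kcal/mol and +1.0 kcal/mol lie eight of ten: this step lies inside that span. In the median the class hardly moves, by -0.3 kcal/mol: what matters is the allowance; for a next step of this class computed alike, add the class's median to its barrier at M06-2X/def2-TZVP and allow 1.3 kcal/mol either way for the barrier at ωB97M-V/def2-TZVP: the sum lay that near in eight of ten or more of the steps counted. If nothing is added, this step's barrier at M06-2X/def2-TZVP is 1.0 kcal/mol off the one at ωB97M-V/def2-TZVP; adding the median gives 75.4 kcal/mol and leaves 0.7 kcal/mol: within the allowance. This step is itself among the 162 steps counted.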